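The forecaster could see two drawn reactants, one drawn product and the list of bonds that change. It could see no geometry, no bond order and no energy. The reactants are `O=C(O)O[C-:8]=[NH2+:1]` and `[H][H]`, and the product is `O=C(O)O[CH2:8][NH2:1]`. In the reactant C8 is drawn with a formal negative charge and a double bond to N1, which is drawn with the positive charge. C8 also bears an oxygen that belongs to a carbonic acid group. In the product C8 carries both Ha and Hb, and its bond to N1 is drawn single. Two new bonds, C8-Ha and C8-Hb, form at the same carbon. The bond Ha-Hb breaks. The reacting atoms C8, Ha and Hb make a ring of three atoms at the transition state.

The forecaster pictured the first reactant as a carbene whose carbon takes up both hydrogens. It reasoned that nitrogen and oxygen both feed lone-pair density into the empty orbital on C8, and that this should make the carbon a weaker taker of electrons. The forecaster thought that a carbene lacking such help would take up the hydrogen molecule with hardly any barrier, and that one with two nitrogen neighbours would need a large one. It reasoned that the oxygen here should give less, since its lone pair is also pulled toward the carbonyl group. The barrier was therefore expected somewhere between those two cases.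

For the geometry, the forecaster argued that the lone pair on C8 should push into the antibonding orbital of the hydrogen molecule, while the bonding pair of that molecule should give into the orbital on C8. It expected this to polarise the hydrogen molecule, with one hydrogen close to C8 and the other, thought to be hydride-like, further off. The forecaster could not tell from the labels which hydrogen would be the close one, and it assigned that role to Ha. On the position of the transition state the forecaster thought that a large release of energy should argue for early. It judged that one short bond to carbon and a stretched hydrogen molecule should argue the other way. The forecaster concluded early, since it expected the second bond to carbon to be far from made and C8 to be only partly pyramidal.

Bond orders (Wiberg, IAO basis) and IAO charges are ours, at B3LYP-D3(BJ)/def2-SVP on the geometries of the RGD1 data set. The saddle point and the energies are that set's own: electronic energies at B3LYP-D3/TZVP in the gas phase, each side as the set optimised it, each molecule on its own. The set assigned the saddle point to this reaction with a trained classifier, and it reports no path followed from it at a DFT level.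

At the carbon, the optimised saddle point has C8-Ha measuring 1.16 Å at the transition state. For this bond, the forecast of 1.22 Å for C8-Ha was 0.06 Å too long, which counts as a hit. The other hydrogen comes next, with C8-Hb measuring 1.85 Å. The forecast of 1.65 Å for C8-Hb was 0.20 Å too short. Between the two hydrogens the structure shows Ha-Hb measuring 1.13 Å.

The bond orders tell how much of each change is made in this one picture: C8-Ha has made 75% of its change in bond order, and C8-Hb has made 57% of its change in bond order. For the bond that breaks, Ha-Hb has made 77% of its change in bond order. Over all of them, the three forming and breaking bonds have made 70% of their change in bond order on average. On where that places the transition state, the blind forecast that the transition state would be early does not hold: the saddle point is late.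

The energies remain. The calculation gives a reaction energy that comes to -62.0 kcal/mol. For the way back there is a reverse barrier above the product that comes to 89.6 kcal/mol. In the forward direction the data set has a barrier above the separate reactants that comes to 27.6 kcal/mol. Against that figure, the blind forecast of 27.0 kcal/mol for the barrier was 0.6 kcal/mol too low, which counts as a hit. A second calculation, at the more reliable ωB97M-V/def2-TZVP//B3LYP-D3(BJ)/def2-SVP and with each molecule at its lowest located minimum, gives this step a forward barrier of 34.9 kcal/mol.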